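Question: which bonds are new and which are gone when the two molecules of `C/[CH:5]=[CH:1]/[CH:3]=[CH:7]/CO.N#C[C:2]#[CH:6]>>C[C@@H:5]1[CH:1]=[CH:3][C@H:7](CO)[CH:6]=[C:2]1C#N` combine, and what does the calculation give for the step?

A methyl group sits on C5 and a hydroxymethyl group on C7, the two ends of the diene `C/[CH:5]=[CH:1]/[CH:3]=[CH:7]/CO`, whose double bonds are C5-C1 and C3-C7, with the single bond C1-C3 between them. A cyano group sits on C2 of the alkyne `N#C[C:2]#[CH:6]`, and C6, the other alkyne carbon, carries a hydrogen. As drawn, from left to right, this step is a Diels-Alder reaction with an alkyne as the dienophile.

The product `C[C@@H:5]1[CH:1]=[CH:3][C@H:7](CO)[CH:6]=[C:2]1C#N` is one molecule, built on a ring of six carbon atoms. Two bonds form: C5-C2 joins the methyl-bearing end of the diene to the cyano-bearing alkyne carbon, and C7-C6 joins the hydroxymethyl-bearing end to the alkyne carbon with the hydrogen. C5-C1 drops to a single bond, and C3-C7 drops to a single bond. C1-C3 rises to a double bond. C2-C6, a triple bond in the alkyne, drops to a double bond in the ring. The methyl and cyano groups stand on neighbouring ring atoms, C5 and C2, and the hydroxymethyl group on C7 stands next to C6. C5 and C7 are stereocentres in the product as drawn.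

Energies, geometries and harmonic frequencies alike come from B3LYP-D3(BJ)/def2-SVP, gas phase; in this class two molecules become one; both reaction energies are differences between the separate, relaxed molecules of the two sides, product side less reactant side. For this step the calculation gives a reaction energy of -65.9 kcal/mol in electronic energy and of -60.4 kcal/mol with zero-point energy: its correction is +5.5 kcal/mol. Every vibration keeps some energy even at absolute zero, its zero-point energy; one molecule made from two has more vibrations than the two had together. For the 22,029 computed steps of whatever class in which two molecules become one, the largest with 28 non-hydrogen atoms, the correction has a median of +4.5 kcal/mol, and four in five lie between +3.4 kcal/mol and +5.6 kcal/mol; without a class to go by, the estimate is the electronic reaction energy plus 4.5 kcal/mol, give or take 1.1 kcal/mol. That margin comes from the classes counted, most of them cycloadditions, and holds less often outside them. For the 121 steps counted in this class alone the correction has a median of +4.5 kcal/mol and spans +3.7 kcal/mol to +5.2 kcal/mol in four cases of five; this step's own correction lies over that range. The finer rule puts the reaction energy with zero-point energy of a further step of the class at its electronic reaction energy plus 4.5 kcal/mol, margin 0.8 kcal/mol, as far as that range reaches from the median; what the margin covers is the correction's spread, not the error of a reaction energy. For this step the count of molecules alone leads to -61.4 kcal/mol, the calculation to -60.4 kcal/mol: a gap of 1.0 kcal/mol, inside the count's margin of 1.1 kcal/mol. The class's rule, worked likewise: -65.9 kcal/mol plus 4.5 kcal/mol gives -61.4 kcal/mol, 1.0 kcal/mol from the computed -60.4 kcal/mol, outside the class's margin of 0.8 kcal/mol; on this step neither rule is the closer.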